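How high a barrier stands between this aryl radical and its new ring?

The drawn reaction is `CCCCCCCCCc1[c:1]c(cc(o1)=O)OC[CH:3]=[CH2:4]>>c1(=O)oc([c:1]2c(c1)OC[C@@H:3]2[CH2:4])CCCCCCCCC`. The drawing shows an attack of an aryl radical on an allyl group that makes a five-membered ring.

Which bonds change between the two sides? One bond forms, C3-C1. C4-C3, a double bond in the reactant, becomes single in the product, and the radical centre sits on C4 there.

What stands around the reacting atoms? The radical lies in a six-membered ring with one ring oxygen and a carbonyl group. C1 has two ring neighbours: one carries the nonyl chain, the other the oxygen that bears the allyl group. From that oxygen, a methylene group links to C3, and C4 is the terminal carbon of the allyl group.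

How far apart are C3 and C1 in the transition structure, and how much has the double bond changed there? The new bond shows C3-C1 measuring 2.35 Å at the saddle point, against C3-C1 at 1.51 Å at the path's product end. The other changing bond has C4-C3 of length 1.32 Å in the path's first minimum, C4-C3 at 1.34 Å in the transition structure and C4-C3 at 1.48 Å at the end of the path.

What does the closure cost? Both energies and geometries stem from OrbMol v2, a neural network potential. For the energies here, barriers start from the starting minimum, in gas-phase electronic energy. The closure has a barrier of 2.1 kcal/mol. One initial conformer stands behind the barrier.

And where does the step finish? The calculation gives a reaction energy that comes to -37.6 kcal/mol between the path's two minima. The potential imitates ωB97M-V with def2-TZVPD.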